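In `C[C:6]#[N+:1][N-:9][C:3](c1cc(F)cc(F)c1)=[O:2]>>C[c:6]1[n:1][n:9][c:3](-c2cc(F)cc(F)c2)[o:2]1`, two groups sit on the reacting atoms: a methyl group on C6 and, on C3, a phenyl ring with two fluorine atoms, each meta to the ring carbon attached to C3. As drawn, from left to right, this step is a ring closure of an N-acyl nitrile imine to a 1,3,4-oxadiazole. The reacting atoms of the reactant form an open chain that runs C6, N1, N9, C3, O2. C6 is triply bonded to N1 and singly bonded to the methyl group. N1 carries the formal positive charge and N9 the formal negative charge. These two nitrogen atoms are bonded to each other, and neither bears a hydrogen atom or any further group. N9 is singly bonded to C3, the carbon of the carbonyl group, and O2 is the oxygen of that group. C3 therefore has three neighbours: N9, O2 and the difluorophenyl group. O2 has C3 as its one neighbour, and the two ends of the chain, C6 and O2, are unbonded in the reactant. The one bond that forms is C6-O2, which joins these ends. No bond breaks as drawn. C3-O2 drops to a single bond, N9-C3 rises to a double bond, and C6-N1, triple in the reactant, becomes a double bond. The product, `C[c:6]1[n:1][n:9][c:3](-c2cc(F)cc(F)c2)[o:2]1`, holds a new five-membered ring of one oxygen, two nitrogen and two carbon atoms, and it carries no formal charges. In it, O2 bears both C3 and C6, and each of these two carbon atoms keeps its group. B3LYP-D3(BJ)/def2-SVP, gas phase, for energies, geometries and harmonic frequencies alike; in this class one molecule passes through the saddle point, and both barriers count from the reactant at its lowest located minimum. The energy that vibrations keep at absolute zero, the zero-point energy, differs between starting point and saddle point: that difference is added. This reaction's barrier: 7.2 kcal/mol in electronic energy, 6.7 kcal/mol with zero-point energy; the correction is -0.5 kcal/mol. 97 reactions counted for the class: a median correction of -0.4 kcal/mol, four in five between -0.5 kcal/mol and -0.3 kcal/mol. What to try on a further reaction of the class: take off 0.4 kcal/mol, allow a margin of 0.1 kcal/mol; at least four cases in five stayed inside that. For this reaction the median correction gives 6.8 kcal/mol, the computed barrier 6.7 kcal/mol: a gap of 0.1 kcal/mol, inside the margin.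

How often such an estimate holds was counted on some computed cases of the class; for further cases it may hold less often.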